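`CCS[C@H]1C[C@@H:2]2[CH:3]=[N:1][C@@:6]1(C)[N:7]=[N:5]2>>CCS[C@H]1C[CH:2]=[CH:3][N:1]=[C:6]1C.[N:5]#[N:7]`

`C[C@H]1C[C@@H:2]2[CH:3]=[N:1][C@@:6]1(C)[N:7]=[N:5]2>>C[C@H]1C[CH:2]=[CH:3][N:1]=[C:6]1C.[N:5]#[N:7]`

The two reactions drawn here belong to one class: read from left to right, each is a retro-Diels-Alder loss of dinitrogen from the bridged adduct of an azine and an alkene or allene.

One group separates the two structures: the ring carbon bonded to C6 carries an ethylthio group, attached through its sulfur, in the ethylthio member and a methyl group in the methyl member. The rest of the drawing is the same. Each reactant is a cage: two bridgehead carbons tied to each other by three bridges of two atoms. The bridgeheads are C2 and C6, and C6 carries a methyl group of its own in both members. One bridge is C3 and N1, joined by a double bond. A second is N5 and N7, also joined by a double bond, with N5 on C2 and N7 on C6. The third is a pair of saturated carbons: the substituted ring carbon on the C6 side and a methylene on the C2 side. So the changed group sits next to a reacting atom, C6, and its own carbon keeps all its bonds. In both members C6-N7 and N5-C2 break, and no bond forms between atoms that were apart. N7-N5 becomes the triple bond of dinitrogen, C6-N1 rises to a double bond, C2-C3 rises to a double bond, and C3-N1 drops to a single bond. The products are dinitrogen and a six-membered ring holding one nitrogen, which still carries the changed group.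

Either member's barrier starts from the reactant at its lowest located minimum; no structure is optimised anew for either level: the geometries are those of B3LYP-D3(BJ)/def2-SVP; at 1.0 kcal/mol or less a gap counts as too close to call; every barrier below is an electronic energy in the gas phase. The ethylthio member's barrier stands at 8.6 kcal/mol and the methyl member's at 7.1 kcal/mol at B3LYP-D3(BJ)/def2-SVP; the methyl member's is the lower by 1.5 kcal/mol. At B3LYP-D3(BJ)/def2-TZVP one finds a barrier of 7.3 kcal/mol for the ethylthio member and of 5.9 kcal/mol for the methyl member; the gap is 1.4 kcal/mol, and the lower barrier is the methyl member's. The change from B3LYP-D3(BJ)/def2-SVP to B3LYP-D3(BJ)/def2-TZVP moves the ethylthio member's barrier by -1.3 kcal/mol and the methyl member's by -1.2 kcal/mol; the methyl member's barrier less the ethylthio member's makes a gap of -1.5 kcal/mol before the change and of -1.4 kcal/mol after, a move of 0.1 kcal/mol. With 416 pairs of 385 reactions of this class counted, 1.3 kcal/mol is the median size of a barrier's move and 0.1 kcal/mol that of a gap's; eight of ten gaps move by 0.3 kcal/mol or less; of the 71 pairs whose gap is called at B3LYP-D3(BJ)/def2-SVP, the order at B3LYP-D3(BJ)/def2-TZVP is the same in 55, the reverse in none and too close to call in 16; this pair is among those counted. Where a further pair of the class comes in, the gap at B3LYP-D3(BJ)/def2-SVP stands for the gap at B3LYP-D3(BJ)/def2-TZVP, give or take 0.3 kcal/mol in eight cases of ten; a single barrier is another matter: its median move, 1.3 kcal/mol, is at least twice the gap's, 0.1 kcal/mol; the 0.3 kcal/mol comes from the spread of the gaps' moves and says nothing of the error of either level. Worked on this pair: a move of 0.1 kcal/mol, within the allowance of 0.3 kcal/mol; the methyl member has the lower barrier at B3LYP-D3(BJ)/def2-SVP and at B3LYP-D3(BJ)/def2-TZVP alike: the order holds.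

How often such an estimate holds was counted on some computed cases of the class; for further cases it may hold less often.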